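In `C[B:1](C)[CH2:2]/[CH:9]=[CH:5]\C1CC1>>C[B:1](C)[C@H:5](C1CC1)[CH:9]=[CH2:2]`, B1-C5 forms. B1-C2 breaks in the same step. The step drawn here, read from left to right, is a 1,3-borotropic shift of an allylboron compound. The reactant is a neutral triorganoborane: the boron atom B1 carries three carbon substituents, namely two methyl groups and the methylene carbon C2. C2 is bonded to B1 and to C9, and it bears two hydrogen atoms. C9 bears one hydrogen atom and is joined to C5 by the double bond of the reactant. C5 bears one hydrogen atom and a cyclopropyl group. That group is a saturated ring of three carbon atoms, and it appears unchanged on both sides of the arrow, as do the two methyl groups on boron. The double bond is drawn with C2 and the cyclopropyl group cis across it. C2 and C5 are the two ends of a three-carbon chain with C9 at its centre, and B1 stands on one end in the reactant and on the other end in the product. In the same step, C9-C5 drops to a single bond and C2-C9 rises to a double bond. The product therefore has a vinyl group with C2 as its methylene end, free of boron. C5 now bears B1, C9, the cyclopropyl group and one hydrogen atom: these are four different substituents, which make C5 a stereocentre, drawn with one defined configuration. The geometries come from B3LYP-D3(BJ)/def2-SVP; the barriers, electronic energies in the gas phase, count from the reactant at its lowest located minimum. This step's barrier is 18.6 kcal/mol at B3LYP-D3(BJ)/def2-SVP and 20.5 kcal/mol at B3LYP-D3(BJ)/def2-TZVP: it moves by +1.9 kcal/mol. That move has a median of +2.1 kcal/mol in its class (131 steps computed alike) and runs from +1.6 kcal/mol to +3.0 kcal/mol in eight of ten: this step lies inside that span. In eight of ten or more of these steps the class's median, added to the barrier at B3LYP-D3(BJ)/def2-SVP, gave the barrier at B3LYP-D3(BJ)/def2-TZVP to within 0.9 kcal/mol: on a next step of the class computed alike allow for that much. For this step too the sum came within the allowance: 20.7 kcal/mol, 0.2 kcal/mol from its barrier at B3LYP-D3(BJ)/def2-TZVP; with nothing added the two barriers lie 1.9 kcal/mol apart; this step is itself among the 131 steps counted.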